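`COC[n:3]1[n:7][c:6](-c2ccccc2)[o:1][c:5]1=O`

C6-O1 and N3-C5 are the two bonds to be broken in `COC[n:3]1[n:7][c:6](-c2ccccc2)[o:1][c:5]1=O>>COC[N-:3][N+:7]#[C:6]c1ccccc1.O=[C:5]=[O:1]`.

As drawn, from left to right, this step is a loss of carbon dioxide from a 1,3,4-oxadiazol-2(3H)-one to a nitrile imine.

What is the reactant? It is `COC[n:3]1[n:7][c:6](-c2ccccc2)[o:1][c:5]1=O`, a five-membered ring of N3, N7, C6, O1 and C5. C5 is bonded to O1 and N3 and carries a carbonyl oxygen outside the ring. C6 is joined to O1 by a single bond and to N7 by a double bond.

What sits at the reacting atoms? N3 bears a methoxymethyl group, attached through its methylene carbon, and C6 bears a phenyl group. N7 and O1 carry no substituent.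

Which bonds are made? Neither product holds a bond between atoms that start apart. C5-O1 rises to a double bond in `O=[C:5]=[O:1]`, the molecule that holds C5, O1 and the carbonyl oxygen. C6-N7 rises to a triple bond in `COC[N-:3][N+:7]#[C:6]c1ccccc1`, an open chain that runs from the methoxymethyl group through N3 and N7 to C6 and the phenyl group.

Where do formal charges stand? The reactant carries none. In the open chain, N7 bears a formal positive charge and N3 a formal negative charge.

The zero of every barrier is the reactant at its lowest located minimum; no structure was relaxed in a solvent model: each such model acts on the gas-phase geometries as they are; one level serves throughout, B3LYP-D3(BJ)/def2-SVP, and the energies are electronic.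

In the gas phase this step's barrier is 52.2 kcal/mol; in a conductor-like polarizable continuum model of toluene it is 50.3 kcal/mol; the shift with the change of medium is -1.9 kcal/mol.

Looking at all 111 counted steps of this class, this change of medium moves the barrier by -2.1 kcal/mol in the median; -2.8 kcal/mol to -1.4 kcal/mol covers eight of ten steps; this step belongs to those counted and lies within that span.

Where a further step of this class comes in, its barrier in the gas phase less 2.1 kcal/mol stands for the one in the conductor-like model of toluene, in most cases within 0.7 kcal/mol, the span's greatest distance from the median; the margin takes up the spread of the shift: how near a continuum model comes to a real solvent is another matter.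

Carried out on this step, the rule gives 52.2 kcal/mol less 2.1 kcal/mol, that is 50.1 kcal/mol; in the conductor-like model of toluene the calculation finds 50.3 kcal/mol, so that 0.2 kcal/mol lies between the two, inside the margin; without the 2.1 kcal/mol of the rule the gap is 1.9 kcal/mol.

How often such an estimate holds was counted on some computed cases of the class; for further cases it may hold less often.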